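A: The problem as it is set. Take the step `C/[C:2](N[CH:4](C)C)=[C:9](/O)[NH2:5]>>[H]/[N:5]=[C:9](\O)[C:2]1(C)N[C:4]1(C)C.[H][H]`, in which one molecule gives a three-membered ring and dihydrogen. How high is the barrier, and what is the reaction energy? The convention for the answer: barriers are counted from the reactant as the data set optimised it on its own; unless something else is named they are given in electronic energy, in the gas phase, at B3LYP-D3/TZVP. The RGD1 data set gives the energies, at B3LYP-D3/TZVP; ours, on the set's geometries, are the bond orders and charges, at B3LYP-D3(BJ)/def2-SVP; the set assigned the saddle point to this reaction with a trained classifier, and it reports no path followed from it at a DFT level.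

B: Begin with the drawing. Which bonds change?

A: In the reactant `C/[C:2](N[CH:4](C)C)=[C:9](/O)[NH2:5]`, C4 carries H4 and two methyl groups and is joined through a nitrogen to C2. C2 is doubly bonded to C9, and C9 bears a hydroxyl group and N5, which holds H5. In the products, C4-H4 breaks and N5-H5 breaks, H4-H5 forms, and C4-C2 forms, so a ring of C2, the nitrogen and C4 closes. C9-C2 drops to a single bond and C9-N5 rises to a double bond.

B: And the shape of the saddle point?

A: The reacting atoms H4, C4, C2, C9, N5 and H5 form a ring of six atoms.

B: What would one say about the height from the structures alone?

A: The forecaster reasoned that loss of dihydrogen from a closed-shell framework is costly, because two strong bonds to hydrogen should be largely gone before the new bond between the hydrogens could compensate. It reasoned that the chain would have to close into a ring while C4 and C2 are pressed toward bonding distance. The forecaster judged the conversion to be strongly uphill, so it expected a saddle point close to the products. The groups on C9 were thought to help only slightly. A very high barrier was therefore expected, with the two hydrogens close to their final distance and H5 pulled well off N5.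

B: Then the height itself.

A: The calculation gives a barrier of 88.4 kcal/mol in electronic energy at B3LYP-D3/TZVP in the gas phase (above the reactant as the data set optimised it on its own). On the barrier: the blind forecast of 85.0 kcal/mol for the barrier in electronic energy at B3LYP-D3/TZVP in the gas phase (above the reactant as the data set optimised it on its own) came out 3.4 kcal/mol too low.

B: And the two sides against each other?

A: The calculation gives a 26.3 kcal/mol reaction energy in electronic energy at B3LYP-D3/TZVP in the gas phase (between the molecules of the two sides, each as the data set optimised it on its own). For the way back it gives a reverse barrier of 62.1 kcal/mol in electronic energy at B3LYP-D3/TZVP in the gas phase (above the separate products, each as the data set optimised it on its own).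

B: Now the geometry. Where do the four atoms pairs stand at the saddle point?

A: The calculated saddle point has H4-H5 at 0.97 Å and C4-C2 at 2.05 Å and C4-H4 at 1.61 Å and N5-H5 at 1.46 Å at the transition state. On the new bond between the hydrogens: the forecast of 0.92 Å for H4-H5 came out 0.05 Å too short, which counts as a hit. On the bond from nitrogen to hydrogen: the forecast of 1.40 Å for N5-H5 came out 0.06 Å too short, which counts as a hit.

B: Lengths are one measure. How far has each bond changed?

A: A word on the measure: the charges are IAO charges and the bond orders are of Wiberg's kind, in the IAO basis, at B3LYP-D3(BJ)/def2-SVP on the data set's geometries. For the two bonds to hydrogen, C4-H4 stands at 60% of its change in bond order at the transition state, and N5-H5 stands at 58% of its change in bond order. For the two new bonds, H4-H5 stands at 50% of its change in bond order, and C4-C2 stands at 36% of its change in bond order.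

B: What of the carbon that gives up H4 and takes on C2?

A: On its two bonds: C4-H4 is further along than C4-C2 at the transition state. On the two bonds that give up hydrogen: at the transition state, C4-H4 and N5-H5 are about equally far along.

B: And the shifting double bond?

A: The calculation finds a bond order of 1.34 for C9-C2 at the transition state and a bond order of 1.43 for C9-N5.

B: Do the two hydrogens differ in charge?

A: The calculation puts -0.06 e on H4 and 0.07 e on H5.

B: Where does the saddle point lie overall?

A: As a mean, on average the four forming and breaking bonds stand at 51% of their change in bond order, and the transition state is central. By this measure, the saddle point lies further from the products than the forecaster expected.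

The answer: a barrier of 88.4 kcal/mol in electronic energy at B3LYP-D3/TZVP in the gas phase (above the reactant as the data set optimised it on its own); a reaction energy of 26.3 kcal/mol in electronic energy at B3LYP-D3/TZVP in the gas phase (between the molecules of the two sides, each as the data set optimised it on its own).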